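`Cl[C:4]1=[CH:6]C[CH:1]=[CH:5]1.C[Si](C)(C)C[CH:2]=[O:3]`

Six atoms make up the ring in which the bonds change at the transition state: C1, C5, C4, C6, O3 and C2, and the shape of that transition state is endo. The reaction as drawn is `Cl[C:4]1=[CH:6]C[CH:1]=[CH:5]1.C[Si](C)(C)C[CH:2]=[O:3]>>C[Si](C)(C)C[C@@H:2]1[C@H:1]2C[C@H:6]([C:4](Cl)=[CH:5]2)[O:3]1`.

As drawn, from left to right, this step is a hetero-Diels-Alder reaction of a diene with a heterodienophile.

In the five-membered ring of `Cl[C:4]1=[CH:6]C[CH:1]=[CH:5]1`, C4 carries the chlorine, and a methylene carbon links C6 to C1. The aldehyde `C[Si](C)(C)C[CH:2]=[O:3]` carries its trimethylsilylmethyl group on C2. Two bonds form: C1-C2 and C6-O3. C2-O3 drops to a single bond, C1-C5 drops to a single bond, C4-C6 drops to a single bond, and C5-C4 rises to a double bond.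

How high is the barrier at this saddle point? Which kind of energy carries the number, and from which starting point is it counted?

The level is ωB97M-V/def2-TZVP//B3LYP-D3(BJ)/def2-SVP in the gas phase, the energies are given in electronic energy and a barrier is counted from the separated molecules, unless something else is named. On that footing the step has a barrier of 24.3 kcal/mol at ωB97M-V/def2-TZVP//B3LYP-D3(BJ)/def2-SVP in the gas phase, in electronic energy, above the separated molecules.

What happens to that number once the vibrations enter? With zero-point energy the step has a barrier of 26.4 kcal/mol at ωB97M-V/def2-TZVP//B3LYP-D3(BJ)/def2-SVP in the gas phase, in electronic energy with zero-point energy, above the separated molecules. Enthalpy brings a barrier of 25.6 kcal/mol at ωB97M-V/def2-TZVP//B3LYP-D3(BJ)/def2-SVP in the gas phase, in enthalpy, above the separated molecules.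

What does free energy make of the same saddle point? In the harmonic treatment the calculation places it at a barrier of 39.5 kcal/mol at ωB97M-V/def2-TZVP//B3LYP-D3(BJ)/def2-SVP in the gas phase, in free energy (harmonic, 1 atm), above the separated molecules. With the low modes treated after Grimme, the figure is a barrier of 40.5 kcal/mol at ωB97M-V/def2-TZVP//B3LYP-D3(BJ)/def2-SVP in the gas phase, in free energy (low modes after Grimme, 1 atm), above the separated molecules.

Does the standard state matter as well? The standard state of a free energy names the pressure or concentration to which each molecule is referred, and for dissolved molecules that reference is a concentration. Referred to the molar state, the harmonic treatment gives a barrier of 37.6 kcal/mol at ωB97M-V/def2-TZVP//B3LYP-D3(BJ)/def2-SVP in the gas phase, in free energy (harmonic, 1 M), above the separated molecules. The treatment of low modes after Grimme gives a barrier of 38.6 kcal/mol at ωB97M-V/def2-TZVP//B3LYP-D3(BJ)/def2-SVP in the gas phase, in free energy (low modes after Grimme, 1 M), above the separated molecules.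

From where is the barrier counted? Every value so far starts at the separated molecules. The two partners also form a complex, the minimum at the reactant end of the path, and that complex is a starting point of its own. Counted from it, the step has a barrier of 29.3 kcal/mol at ωB97M-V/def2-TZVP//B3LYP-D3(BJ)/def2-SVP in the gas phase, in electronic energy, above the complex of the two partners. For free energy, the same complex gives a barrier of 31.9 kcal/mol at ωB97M-V/def2-TZVP//B3LYP-D3(BJ)/def2-SVP in the gas phase, in free energy (low modes after Grimme, 1 atm), above the complex of the two partners.

Where does the step lead? The path ends with a reaction energy of 0.6 kcal/mol at B3LYP-D3(BJ)/def2-SVP in the gas phase, in electronic energy, between the minima at the two ends of the path. The step shows a reaction energy of -4.2 kcal/mol at ωB97M-V/def2-TZVP//B3LYP-D3(BJ)/def2-SVP in the gas phase, in electronic energy, between the minima at the two ends of the path.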